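I start at the reactant end of the path, with the molecule as drawn. The step is `C[Si](C)(C)[C:9]1=[C:1](C)[CH2:5][C:3](=[O:7])[CH2:2]1>>C[Si](C)(C)[C:9]([C:1](C)=[CH2:5])=[CH2:2].[C-:3]#[O+:7]`. The reactant is `C[C:1]1=[C:9]([Si](C)(C)C)[CH2:2][C:3](=[O:7])[CH2:5]1`. Its ring has five atoms, all of them carbon. I walk round it once. C3 carries the carbonyl oxygen O7. C3 is bonded to two methylene carbons, C2 and C5. C2 is joined to C9, and C9 bears the trimethylsilyl group. C5 is joined to C1, and C1 bears the methyl group. C9 and C1 share the ring's double bond.

As drawn, from left to right, this step is a cheletropic loss of carbon monoxide from a cyclic ketone to a diene.

Now the bookkeeping. On the product side I have `[CH2:5]=[C:1](C)[C:9](=[CH2:2])[Si](C)(C)C` and `[C-:3]#[O+:7]`. C3 and O7 leave as one unit. I count two bonds that must go: C2-C3 breaks and C5-C3 breaks. No bond forms between atoms that were apart. Four more bonds differ between the two sides. C2-C9 rises to a double bond. C1-C5 rises to a double bond. C9-C1 drops to a single bond. C3-O7 rises to a triple bond. The trimethylsilyl group stays on C9. The methyl group stays on C1. C2 and C5 become the two terminal carbons of the diene. That settles the atoms, and I commit to this count.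

What is open? How high is the barrier? Where on the path does the transition state lie? Do C2-C3 and C5-C3 change together or one after the other?

I need my conventions in place. Barriers are counted from the minimum at the reactant end of the path; unless something else is named they are given in electronic energy, in the gas phase, at B3LYP-D3(BJ)/def2-SVP. Also, bond orders are Wiberg bond orders in the IAO basis and charges are IAO charges.

The two bonds to C3 are what I watch along the way. 2% into the stretch of the path in which the bonds change, the electronic energy at B3LYP-D3(BJ)/def2-SVP in the gas phase stands at 18.7 kcal/mol above the minimum at the reactant end of the path; C2-C3 is 1.57 Å long (bond order 0.92), C5-C3 is 1.62 Å long (0.89).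

Next I go to the top of the climb. The transition state lies at 52% of the stretch of the path in which the bonds change. Judged by how far the bond changes have come, the transition state is central. The path has a single stage.

Now its height. For the climb I get a 55.6 kcal/mol barrier in electronic energy above the minimum at the reactant end of the path at B3LYP-D3(BJ)/def2-SVP in the gas phase. Beside it stands a 57.8 kcal/mol barrier in electronic energy above the minimum at the reactant end of the path at ωB97M-V/def2-TZVP//B3LYP-D3(BJ)/def2-SVP in the gas phase.

I turn to the pair of breaking bonds at that saddle point. Is one of them ahead of the other there? C5-C3 and C2-C3 are about equally far along at the transition state. And where does each bond pass the middle of its change? C2-C3 reaches half of its change at 48% of the stretch of the path in which the bonds change, and C5-C3 reaches half of its change at 45% of that stretch.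

Past the top I look at the same two bonds once more, with C3 and O7 in view. 75% into the stretch of the path in which the bonds change, the electronic energy at B3LYP-D3(BJ)/def2-SVP in the gas phase stands at 48.7 kcal/mol above the minimum at the reactant end of the path; C2-C3 is 2.35 Å long (bond order 0.16), C5-C3 is 2.42 Å long (0.14). The point at 75% of that stretch is not the path's end: its energy stands 18.7 kcal/mol above the minimum at the product end of the path. The calculation gives a 30.0 kcal/mol reaction energy in electronic energy between the minima at the two ends of the path at B3LYP-D3(BJ)/def2-SVP in the gas phase.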